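`C1CC1[CH2:7][OH:5].C1CC1[N:4]=[CH2:3]`

The bonds to make are H7-C3 and H5-N4, and the bonds to break are H7-C7 and O5-H5, all in `C1CC1[CH2:7][OH:5].C1CC1[N:4]=[CH2:3]>>C1CC1[CH:7]=[O:5].C1CC1[NH:4][CH3:3]`. As drawn, from left to right, this step is an uncatalysed transfer of two hydrogens from an alcohol to an imine. Read the drawing as a bookkeeper would. The alcohol carbon C7 hands H7 across to the imine carbon C3, and O5 hands H5 across to N4. C7-O5 rises to a double bond, and C3-N4 drops to a single bond. Each molecule carries a three-membered carbon ring, and the drawing leaves both rings as they are. The alcohol ends up as an aldehyde and the imine as a secondary amine.

A synthetic chemist who meets "the barrier" for a step like this wants to know a few things about that one number. What kind of energy is it? Where does the count start? Which method produced it? What happens to it when the method changes, or when a solvent comes in?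

Unless something else is named, an energy here is an electronic energy at ωB97M-V/def2-TZVP on geometries from B3LYP-D3(BJ)/def2-SVP in the gas phase and a barrier is counted from the separated molecules. On those terms the saddle point for moving both hydrogens has a barrier that comes to 31.3 kcal/mol in electronic energy above the separated molecules at ωB97M-V/def2-TZVP//B3LYP-D3(BJ)/def2-SVP in the gas phase.

Two separated molecules are one place to start. Molecules that are going to react also have to find each other, and that meeting gives a second place to start. From there the same saddle point has a barrier that comes to 38.4 kcal/mol in electronic energy above the complex of the two partners at ωB97M-V/def2-TZVP//B3LYP-D3(BJ)/def2-SVP in the gas phase. How far apart do the two starting points lie on the method that made the geometries? Counted from the complex of the two partners the barrier in electronic energy at B3LYP-D3(BJ)/def2-SVP in the gas phase is 11.6 kcal/mol higher than counted from the separated molecules. One caution: in a basis of this size each partner borrows the other's basis functions once the two are close, which lowers the complex and the transition state by a few kcal/mol against the separated molecules (basis-set superposition).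

Now the method. Keep every geometry as it stands and change only the way the energy is worked out, and the one saddle point carries several numbers. With the saddle point and the minima on both sides kept as optimised at B3LYP-D3(BJ)/def2-SVP, the barrier in electronic energy above the separated molecules in the gas phase comes to 20.3 kcal/mol at B3LYP-D3(BJ)/def2-SVP, 31.6 kcal/mol at M06-2X/6-311+G(d,p), 18.9 kcal/mol at PBE0-D3(BJ)/def2-SVP, 29.3 kcal/mol at ωB97X-D/def2-TZVP and 31.3 kcal/mol at ωB97M-V/def2-TZVP. Each can be set against the method that made the geometries. Going from B3LYP-D3(BJ)/def2-SVP to M06-2X/6-311+G(d,p)//B3LYP-D3(BJ)/def2-SVP, in electronic energy in the gas phase, raises the barrier, counted from the separated molecules, by 11.3 kcal/mol. Going from B3LYP-D3(BJ)/def2-SVP to ωB97X-D/def2-TZVP//B3LYP-D3(BJ)/def2-SVP, in electronic energy in the gas phase, raises the barrier, counted from the separated molecules, by 9.0 kcal/mol. Going from B3LYP-D3(BJ)/def2-SVP to PBE0-D3(BJ)/def2-SVP//B3LYP-D3(BJ)/def2-SVP, in electronic energy in the gas phase, lowers the barrier, counted from the separated molecules, by 1.4 kcal/mol.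

Solvent comes last, and anyone choosing a medium has a plain question: how far does the barrier move? The calculation tries two solvents, each with two continuum treatments. Going from the gas phase to a conductor-like polarizable continuum model of acetonitrile at B3LYP-D3(BJ)/def2-SVP, in electronic energy, moves the barrier, counted from the separated molecules, by 0.9 kcal/mol: the two values count as about the same. Going from the gas phase to the SMD (solvation model based on density) continuum model of acetonitrile at B3LYP-D3(BJ)/def2-SVP, in electronic energy, moves the barrier, counted from the separated molecules, by 0.4 kcal/mol: the two values count as about the same. Going from the gas phase to a conductor-like polarizable continuum model of toluene at B3LYP-D3(BJ)/def2-SVP, in electronic energy, moves the barrier, counted from the separated molecules, by 0.6 kcal/mol: the two values count as about the same. Going from the gas phase to the SMD (solvation model based on density) continuum model of toluene at B3LYP-D3(BJ)/def2-SVP, in electronic energy, moves the barrier, counted from the separated molecules, by 0.3 kcal/mol: the two values count as about the same.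

Where does the step end up, once both hydrogens have crossed? The step has a reaction energy that comes to -5.5 kcal/mol in electronic energy between the minima at the two ends of the path at ωB97M-V/def2-TZVP//B3LYP-D3(BJ)/def2-SVP in the gas phase. The path shows a reaction energy that comes to -5.1 kcal/mol in electronic energy between the minima at the two ends of the path at B3LYP-D3(BJ)/def2-SVP in the gas phase.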